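`[CoH:5]<-1(<-[C-:1]#[O+])(<-[CH2:6]=[CH:2]1[C@@]1(C)C[C@@H]([C@]23CCC[C@H]2[C@]([C@@H](C1)O)([C@@H](CC3)C)C)C)(<-[P:3](C)(C)C)<-[C-]#[O+]`

Start with the organic partner: a polycyclic alcohol whose ring system carries a vinyl group, and that vinyl group, C2-C6, sits side-on on cobalt, Co5. Here is the step.

`[CoH:5]<-1(<-[C-:1]#[O+])(<-[CH2:6]=[CH:2]1[C@@]1(C)C[C@@H]([C@]23CCC[C@H]2[C@]([C@@H](C1)O)([C@@H](CC3)C)C)C)(<-[P:3](C)(C)C)<-[C-]#[O+]>>[Co:5]([C@H:2]([CH3:6])[C@@]1(C[C@@H](O)[C@@]2([C@H](C)CC[C@@]3([C@@H](C)C1)CCC[C@@H]23)C)C)(<-[C-]#[O+])(<-[C-:1]#[O+])<-[P:3](C)(C)C`

Arrows mark atoms through which ligands lend electrons to the metal, and neighbouring carbons with arrows are held side-on as one unit. C6 is the end carbon of the alkene, and C2 is the inner one, bonded to a ring carbon that also carries a methyl group. What else sits on the metal? At the start Co5 bears trimethylphosphine and two carbon monoxide ligands, and H5 is bonded directly to Co5. C1 is the carbon of one carbon monoxide ligand, and P3 is the phosphorus of the phosphine.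

Which atoms move? What happens here is a hydride shift from cobalt to the end carbon of a bound alkene. C6-H5 forms while Co5-H5 and Co5-C6 turn into an agostic contact. In the end drawing C6 is a methyl group, and C2 carries a single bond to Co5. The source of the coordinates and energies is a neural network potential, OrbMol v2; OrbMol v2 aims to copy ωB97M-V/def2-TZVPD, and a small network trained at that level on like steps corrected geometries and energies alike.

Now turn to what the drawing leaves open. Which spin state do you take? The complex was taken as a singlet at all three points. How many arrangements of the ligands enter? One arrangement of the ligands was computed. What about the hydroxyl group and the rest of the ring system? No other reactive group of the molecule was examined. This is a single step of the cycle, from a complex taken as already formed.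

Where does the phosphine stand? At the start P3 stands beside H5 on Co5, and at the end it still stands beside H5. How does the alkene lie on the metal? At the start the alkene lies across the line from Co5 to H5, and at the transition state it is still partly turned. And what does the end drawing hide? At the end H5 and C6 are held by Co5 in an agostic contact that is not drawn.

Now follow the moving hydrogen. In the starting form Co5-H5 is 1.47 Å, at the top of the barrier 1.48 Å, in the final form 1.70 Å. How does it reach the carbon? C6-H5 is 1.62 Å at the top of the barrier and 1.17 Å in the final form. What does the metal do with C6? Co5-C6 goes from 2.05 Å in the starting form to 2.08 Å at the top of the barrier and to 2.17 Å in the final form. And with C2? Co5-C2 moves from 2.07 Å at the top of the barrier to 1.97 Å in the final form. What becomes of the alkene bond? At the top of the barrier C2-C6 is 1.41 Å; it is 1.40 Å in the starting form and 1.50 Å in the final form. What do the ligands do meanwhile? In the starting form Co5-C1 is 1.80 Å, at the top of the barrier 1.76 Å, in the final form 1.75 Å. At the top of the barrier Co5-P3 is 2.19 Å; it is 2.17 Å in the starting form and 2.22 Å in the final form.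

What does the climb cost? The zero is the starting minimum, with gas-phase electronic energy. The hydrogen crosses a 12.5 kcal/mol barrier. The barrier belongs to a single starting conformer. Counted from the start, the final form is 3.8 kcal/mol higher, and from the final form you face a return barrier of 8.7 kcal/mol. Electronic energies include no zero-point energy, while a hydrogen moves in this step. The calculation did not choose which carbon ends on cobalt; the drawing set it.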